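`C/[C:6](C1CC1)=[S+:7]\[O-:3].COC(=O)[CH:1]=[CH2:9]>>COC(=O)[C@@H:1]1[O:3][S:7][C@@:6](C)(C2CC2)[CH2:9]1`

`C/[C:6](CC#N)=[S+:7]\[O-:3].COC(=O)[CH:1]=[CH2:9]>>COC(=O)[C@H:1]1[O:3][S:7][C@:6](C)(CC#N)[CH2:9]1`

Taken from left to right as drawn, the one reaction is a 1,3-dipolar cycloaddition of a sulfine (a thiocarbonyl oxide) to an alkene and so is the other.

The cyclopropyl member and the cyanomethyl member differ in a single group, the one on C6: a cyclopropyl group in the cyclopropyl member, a cyanomethyl group in the cyanomethyl member. The left-hand side of each reaction holds two molecules. One is the sulfine, in which C6 carries a methyl group and the varied group and is double-bonded to S7; S7 is formally positive and bonded to O3, which is formally negative. The other is the alkene, in which C1 carries the methoxycarbonyl group and is double-bonded to the methylene carbon C9. The right-hand side holds one uncharged molecule with a five-membered ring running through C1, O3, S7, C6 and C9. Two bonds are new there: C6-C9 and O3-C1. C6-S7 drops to a single bond, and C9-C1 drops to a single bond. On both sides the varied group sits directly on C6, an atom whose bonds change. In the cyclopropyl member C6 is attached to a carbon of the three-membered ring. In the cyanomethyl member C6 is attached to a methylene carbon, and the cyano group stands on that carbon, one atom away from C6.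

Lower means further towards the negative; at 1.0 kcal/mol or less apart, two reaction energies are too close to call; only the medium changes; the reaction energies stay electronic and at B3LYP-D3(BJ)/def2-SVP; right-hand side less left-hand side, taken between the separate, relaxed molecules of the two sides: that is either member's reaction energy; the same structures, those optimised in the gas phase, are used in both media. In the gas phase the reaction energy of the cyclopropyl member is -36.4 kcal/mol and that of the cyanomethyl member -36.9 kcal/mol: a difference of 0.5 kcal/mol, too close to call. The reaction energies in a conductor-like polarizable continuum model of acetonitrile are -32.6 kcal/mol (the cyclopropyl member) and -34.6 kcal/mol (the cyanomethyl member), so that the cyanomethyl member lies 2.0 kcal/mol lower. The cyanomethyl member's reaction energy less the cyclopropyl member's equals the energy of an exchange on paper, in which the cyanomethyl member's reaction runs forwards and the cyclopropyl member's backwards. The step from the gas phase to the conductor-like model of acetonitrile changes the reaction energy of the cyclopropyl member by +3.8 kcal/mol and that of the cyanomethyl member by +2.3 kcal/mol; the difference reads -0.5 kcal/mol in the gas phase and -2.0 kcal/mol in the conductor-like model of acetonitrile and so changes by 1.5 kcal/mol. From 376 reactions of this class 480 pairs were formed and counted: by size, reaction energies shift by 3.4 kcal/mol in the median and differences change by 0.6 kcal/mol; eight in ten differences change by no more than 1.1 kcal/mol; ranking is possible in the gas phase for 374 pairs: in the conductor-like model of acetonitrile the ranking comes out the same in 338, opposite in none, too close to call in 36; this pair was itself counted. Given a further pair from this class, the difference in the gas phase serves as the estimate in the conductor-like model of acetonitrile, to within 1.1 kcal/mol eight times out of ten; the ranking is kept in 338 of 374 ranked pairs; single reaction energies are shifted at least twice as much, 3.4 kcal/mol against 0.6 kcal/mol in the median; the 1.1 kcal/mol reflects how the differences scatter, not how accurate the continuum model is. This pair's own difference changes by 1.5 kcal/mol between the two settings, outside the rule's 1.1 kcal/mol; the call is too close in the gas phase; in the conductor-like model of acetonitrile the lower reaction energy belongs to the cyanomethyl member.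

How often such an estimate holds was counted on some computed cases of the class; for further cases it may hold less often.

A basis as small as def2-SVP describes oxidised sulfur poorly. The gas-phase reaction energies are better taken from ωB97M-V/def2-TZVP, which on the same geometries gives -29.3 kcal/mol for the cyclopropyl member and -30.5 kcal/mol for the cyanomethyl member.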